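`C1CC([NH2+:1][BH3-:8])C1.C[C:9](C(F)(F)F)=[O:7]>>C1CC([NH:1][BH2:8])C1.C[C@H:9](C(F)(F)F)[OH:7]`

`Fc1ccccc1[NH2+:1][BH3-:8].C[C:9](C(F)(F)F)=[O:7]>>Fc1ccccc1[NH:1][BH2:8].C[C@H:9](C(F)(F)F)[OH:7]`

The two reactions shown share their class: either one, taken from left to right as drawn, is a transfer of two hydrogens from an amine borane to a carbonyl group.

The cyclobutyl member and the 2-fluorophenyl member share one carbonyl partner on the left-hand side, a ketone whose C9 bears a methyl group, a trifluoromethyl group and a double bond to O7, and they share one alcohol on the right-hand side. The other molecule on the left-hand side of each member is an amine borane. Its N1 has a formal positive charge and bears H1, a second hydrogen, B8 and the group that varies; its B8 has a formal negative charge and bears H8 and two further hydrogens. The right-hand side of each member holds two neutral molecules. In the alcohol, the former H8 stands on C9 and the former H1 on O7, so C9 has four different substituents and is drawn with a defined configuration. In the boron-nitrogen product, N1 bears one hydrogen and B8 two. Two bonds are new, H1-O7 and H8-C9. Two bonds are gone, H1-N1 and B8-H8. C9-O7 drops to a single bond. The members differ in the group on N1: a four-membered carbon ring in the cyclobutyl member, and a benzene ring with fluorine on the carbon adjacent to the point of attachment in the 2-fluorophenyl member. On both sides of each reaction this group is bonded directly to N1, an atom whose bonds change, through a ring carbon. The fluorine stands further off, on the neighbouring ring carbon.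

At neither level is a structure relaxed again: reactants and products stand as optimised at B3LYP-D3(BJ)/def2-SVP; gas phase and electronic energy are common to the four reaction energies; one definition serves both members: right-hand side less left-hand side, taken between the separate, relaxed molecules of the two sides; a difference of 1.0 kcal/mol or less is too close to call; above that, the lower reaction energy is the more negative or less positive one.

At B3LYP-D3(BJ)/def2-SVP, -26.4 kcal/mol is computed as the reaction energy of the cyclobutyl member, -32.1 kcal/mol as that of the 2-fluorophenyl member; the 2-fluorophenyl member's reaction energy is the lower of the two, by 5.7 kcal/mol.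

For the reaction energy at ωB97M-V/def2-TZVP the calculation returns -27.2 kcal/mol for the cyclobutyl member and -32.1 kcal/mol for the 2-fluorophenyl member, so that the 2-fluorophenyl member lies 4.9 kcal/mol lower.

On paper, the 2-fluorophenyl member's reaction forwards and the cyclobutyl member's backwards add up to an exchange, whose energy is the 2-fluorophenyl member's reaction energy less the cyclobutyl member's.

Putting ωB97M-V/def2-TZVP in place of B3LYP-D3(BJ)/def2-SVP shifts the cyclobutyl member's reaction energy by -0.8 kcal/mol and the 2-fluorophenyl member's by 0.0 kcal/mol; that takes the difference from -5.7 kcal/mol to -4.9 kcal/mol: a change of 0.8 kcal/mol.

The count for this class covers 271 pairs built from 249 reactions: this change of level shifts a reaction energy by 1.7 kcal/mol and the difference within a pair by 0.5 kcal/mol, median sizes; in eight pairs out of ten the difference changes by at most 1.3 kcal/mol; a lower member can be named at B3LYP-D3(BJ)/def2-SVP in 198 pairs: at ωB97M-V/def2-TZVP the same member is lower in 183, the other in none, and the call is too close in 15; that count includes this pair.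

On a further pair from this class, estimate the difference at ωB97M-V/def2-TZVP by the one at B3LYP-D3(BJ)/def2-SVP; eight times out of ten the two lie within 1.3 kcal/mol; the lower member stays the lower in 183 of 198 pairs that can be ranked; one reaction energy alone shifts by 1.7 kcal/mol in the median, at least double the 0.5 kcal/mol of a difference; whether either level is right in itself, these counts do not say.

The rule, applied to this pair, misses by 0.8 kcal/mol, within the 1.3 kcal/mol allowed; at B3LYP-D3(BJ)/def2-SVP as at ωB97M-V/def2-TZVP, the lower reaction energy belongs to the 2-fluorophenyl member.

How often such an estimate holds was counted on some computed cases of the class; for further cases it may hold less often.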